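What do the drawn structures say by themselves? The reactant `OC[c:4]1c[c:7]([O:6][CH2:10][CH:12]=[CH2:1])[cH:3][cH:2][cH:5]1` is a benzene ring that carries two groups: a hydroxymethyl group on C4 and an allyl ether on C7, with O6 joined to the ring and to the methylene carbon C10. C10 is bonded to C12, and C12 is double-bonded to the terminal carbon C1. Next to C7 in the ring sits C3, which bears a hydrogen, then come C2 and C5, and C5 leads to C4.

The product `OC[C:4]1=C[C:7](=[O:6])[C@H:3]([CH2:1][CH:12]=[CH2:10])[CH:2]=[CH:5]1` is a cyclohexadienone. Which bonds have to change to get there? C3-C1 forms, and O6-C10 breaks. C7-O6 rises to a double bond, and so does C10-C12, while C12-C1 drops to a single bond. The allyl group has thus turned end for end, and C3 now holds both its hydrogen and the allyl chain. The hydroxymethyl group on C4 is drawn the same on both sides.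

What shape does the saddle point take? In the optimised structure six of the nine labelled atoms form a ring, a chair, and a bond that changes lies outside that ring. The saddle point and the minima on both sides were optimised at B3LYP-D3(BJ)/def2-SVP; every other level is a single point on those geometries.

How high is the barrier, and how much does the answer depend on the level that is asked? One convention has to be fixed beforehand: unless something else is named, an energy here is an electronic energy at B3LYP-D3(BJ)/def2-SVP in the gas phase, and a barrier is counted from the reactant at its lowest located minimum.

The shifts come ahead of the barriers themselves. What does leaving out the dispersion term do, with the basis set kept? In the calculation, going from B3LYP-D3(BJ)/def2-SVP to B3LYP/def2-SVP//B3LYP-D3(BJ)/def2-SVP, in electronic energy in the gas phase, raises the barrier, counted from the reactant at its lowest located minimum, by 3.3 kcal/mol. What does the other basis set do? Here going from B3LYP-D3(BJ)/def2-SVP to B3LYP-D3(BJ)/def2-TZVP//B3LYP-D3(BJ)/def2-SVP, in electronic energy in the gas phase, lowers the barrier, counted from the reactant at its lowest located minimum, by 2.1 kcal/mol. Two further levels remain to be asked. For one of them, going from B3LYP-D3(BJ)/def2-SVP to ωB97M-V/def2-TZVP//B3LYP-D3(BJ)/def2-SVP, in electronic energy in the gas phase, raises the barrier, counted from the reactant at its lowest located minimum, by 5.7 kcal/mol. For the other, going from B3LYP-D3(BJ)/def2-SVP to ωB97X-D/6-311+G(d,p)//B3LYP-D3(BJ)/def2-SVP, in electronic energy in the gas phase, raises the barrier, counted from the reactant at its lowest located minimum, by 4.4 kcal/mol.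

Which barriers stand behind these shifts? Computed level by level, the barrier in electronic energy above the reactant at its lowest located minimum in the gas phase, always with the saddle point and the minima on both sides as optimised at B3LYP-D3(BJ)/def2-SVP, comes to 34.3 kcal/mol at B3LYP-D3(BJ)/def2-SVP, 37.6 kcal/mol at B3LYP/def2-SVP, 32.2 kcal/mol at B3LYP-D3(BJ)/def2-TZVP, 40.0 kcal/mol at ωB97M-V/def2-TZVP and 38.7 kcal/mol at ωB97X-D/6-311+G(d,p).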